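Look at the starting material with me, `[H]/[N:5]=[C:6](\N)C[C:4](=O)[NH:1]N`. What sits around the reacting atoms? C6 is the carbon of an amidine unit: it carries a double bond to N5, which bears a hydrogen, and an amino group. A methylene group links C6 to C4. C4 is a carbonyl carbon, and its other neighbour is N1, a nitrogen that bears a hydrogen and a terminal amino group.

Now the product, `N[C@:6]1([NH:5][NH:1]N)C[C:4]1=O`. What has to happen? The bond C4-C6 forms, and with the methylene carbon already bridging these two atoms a three-membered carbon ring closes, with the carbonyl oxygen still on C4. The bond N1-C4 breaks. The bond N1-N5 forms, so a chain of three nitrogen atoms now hangs on C6. The bond C6-N5 drops to a single bond. At the saddle point the reacting atoms C4, C6, N5 and N1 form a ring of four atoms.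

The saddle point and the minima on both sides of it were optimised at B3LYP-D3(BJ)/def2-SVP in the gas phase; the other levels are single points on those geometries. Two questions are open. How high is the barrier for this exchange of bonds? And how much does the number move when the level changes?

One convention comes before any energy: what follows is electronic energy at B3LYP-D3(BJ)/def2-SVP in the gas phase wherever nothing else is named, with each barrier counted from the minimum at the reactant end of the path.

How high is the climb, then? The calculation gives the following: on the geometries optimised at B3LYP-D3(BJ)/def2-SVP, the saddle point's and those of the minima on both sides, the barrier in electronic energy above the minimum at the reactant end of the path in the gas phase comes to 117.0 kcal/mol at B3LYP/def2-SVP, 118.4 kcal/mol at M06-2X/def2-TZVP, 118.2 kcal/mol at ωB97M-V/def2-TZVP and 117.5 kcal/mol at B3LYP-D3(BJ)/def2-SVP.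

What about the two ends of the path? For the geometry's own level the calculation gives a reaction energy of 84.6 kcal/mol in electronic energy between the minima at the two ends of the path at B3LYP-D3(BJ)/def2-SVP in the gas phase. Leaving the dispersion term aside, it gives a reaction energy of 83.1 kcal/mol in electronic energy between the minima at the two ends of the path at B3LYP/def2-SVP//B3LYP-D3(BJ)/def2-SVP in the gas phase. The next functional yields a reaction energy of 81.1 kcal/mol in electronic energy between the minima at the two ends of the path at M06-2X/def2-TZVP//B3LYP-D3(BJ)/def2-SVP in the gas phase. The third yields a reaction energy of 81.4 kcal/mol in electronic energy between the minima at the two ends of the path at ωB97M-V/def2-TZVP//B3LYP-D3(BJ)/def2-SVP in the gas phase.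

Now the shifts of the barrier. As for the dispersion term, at B3LYP-D3(BJ)/def2-SVP, in electronic energy, the D3(BJ) dispersion term moves the barrier, counted from the minimum at the reactant end of the path, by 0.5 kcal/mol, which counts as about the same. As for the next functional, going from B3LYP-D3(BJ)/def2-SVP to M06-2X/def2-TZVP//B3LYP-D3(BJ)/def2-SVP, in electronic energy in the gas phase, moves the barrier, counted from the minimum at the reactant end of the path, by 0.9 kcal/mol, which counts as about the same. And for the third, going from B3LYP-D3(BJ)/def2-SVP to ωB97M-V/def2-TZVP//B3LYP-D3(BJ)/def2-SVP, in electronic energy in the gas phase, moves the barrier, counted from the minimum at the reactant end of the path, by 0.7 kcal/mol, which counts as about the same.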